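`CO[C:7](=[CH2:5])[O:6][CH2:1][C:4](C(=O)N(C)C)=[CH2:2]`

A: One group changes: the dimethylcarbamoyl group on C4 gives way to a 3-chlorophenyl group, and everything else stays as drawn. The dimethylcarbamoyl member reacts like this: `CO[C:7](=[CH2:5])[O:6][CH2:1][C:4](C(=O)N(C)C)=[CH2:2]>>CO[C:7]([CH2:5][CH2:2][C:4](C(=O)N(C)C)=[CH2:1])=[O:6]`. The 3-chlorophenyl member starts from `CO[C:7](=[CH2:5])[O:6][CH2:1][C:4](c1cccc(Cl)c1)=[CH2:2]` and undergoes the same change of bonds.

B: Where does C4 stand relative to the reacting atoms?

A: Read along the chain. C5-C2 forms and O6-C1 breaks. C4 is bonded to C2 and to C1, and as drawn it neither gains nor loses a neighbour of its own. C1-C4 rises to a double bond and C4-C2 drops to a single bond. At the other end of the chain, C7-O6 rises to a double bond and C5-C7 drops to a single bond. The varied group therefore sits on an atom next to both the forming bond and the breaking bond.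

B: Then the open questions are plain. How high is each barrier? How far has each bond come at the saddle point, C5-C2 and then O6-C1? How evenly do they change? Where does each step end?

A: Take the barrier. Unless something else is named, barriers are counted from the reactant at its lowest located minimum and given in electronic energy, in the gas phase, at ωB97M-V/def2-TZVP//B3LYP-D3(BJ)/def2-SVP. From the dimethylcarbamoyl member to the 3-chlorophenyl member the barrier in electronic energy above the reactant at its lowest located minimum at ωB97M-V/def2-TZVP//B3LYP-D3(BJ)/def2-SVP in the gas phase goes up by 1.4 kcal/mol, from 21.8 kcal/mol to 23.2 kcal/mol.

B: What do the two saddle points look like?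

A: The dimethylcarbamoyl member has a chair, and the 3-chlorophenyl member has a chair, each with the reacting atoms in a ring of six atoms. The bond orders are of Wiberg's kind, in the IAO basis and the charges are IAO charges, at B3LYP-D3(BJ)/def2-SVP. On position along the path, the transition state is early in both members.

B: And the two bonds, one at a time?

A: At the transition state of the dimethylcarbamoyl member, O6-C1 and C5-C2 are about equally far along.

B: C2 receives the new bond and is bonded to C4. What charge does it carry?

A: The calculation has a charge of -0.20 e on C2 at the transition state of the dimethylcarbamoyl member and a charge of -0.22 e on C2 at the transition state of the 3-chlorophenyl member. Beyond that atom, the two members are about the same in the mean share of their change in bond order that the two forming and breaking bonds have made, the charge on C5, the charge on O6 and the charge on C1, all at the transition state.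

B: How evenly do the bonds change in each member?

A: The synchronicity at the transition state of the dimethylcarbamoyl member, 0.94, is larger than that at the transition state of the 3-chlorophenyl member, 0.80.

B: Where does each step end?

A: Both end at the product with the ester group and the new methylene end on C4. The reaction energy in electronic energy between the reactant and the product, each at its lowest located minimum at ωB97M-V/def2-TZVP//B3LYP-D3(BJ)/def2-SVP in the gas phase for the 3-chlorophenyl member, -36.7 kcal/mol, is higher than that for the dimethylcarbamoyl member, -39.1 kcal/mol.

B: And the two barriers at the level of the geometries?

A: The barrier in electronic energy above the reactant at its lowest located minimum at B3LYP-D3(BJ)/def2-SVP in the gas phase for the 3-chlorophenyl member, 19.5 kcal/mol, is higher than that for the dimethylcarbamoyl member, 18.0 kcal/mol.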